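The forecaster had the drawn structures and the bonds that change, and it could see no number of the calculation. The drawing is `c1ccc([c:4]2[CH:8][C@@]34C[C@](CC[C@@H]3c21)(O)C(C4)=C)C.c1ccc(S([CH:9]=[CH2:5])(=O)=O)cc1>>c1(C)[c:4]2[C@@H:8]([CH2:5][CH:9]S(c3ccccc3)(=O)=O)[C@]34C[C@](CC[C@@H]4c2ccc1)(O)C(C3)=C`. The step is an attack of a carbon radical on an alkene bearing an acceptor group.

On the left, C8 is the radical carbon of the substrate, a ring carbon joined to the arene at C4. In the phenyl vinyl sulfone, C5 is the methylene end of the alkene and C9 carries the sulfonyl group. C8-C5 is the one bond that forms, C5-C9 becomes a single bond, and on the right the unpaired electron sits on C9.

The forecaster reasoned that the arene would stabilise the radical at C8, and it thought that this stabilisation would raise the barrier. It expected the sulfonyl group to lower the barrier somewhat through polar charge transfer in the transition state. The forecaster judged that a quaternary ring-junction carbon and the methyl-bearing arene beside C8 would work against the approach. Attack at the terminal C5 should limit that penalty but should not remove it. The forecaster assumed that a more ordered transition state would cost some entropy, and that this would add to the free energy barrier. It expected a fairly early transition state, since a stabilised radical should add with only moderate release of energy. It expected the forming C8-C5 bond to be long, and slightly stretched by those same neighbours.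

Now to the calculation. Both energies and geometries rest on OrbMol v2, a neural network potential. Counting starts at the complex of both partners, with gas-phase free energy (298 K and 1 atm, low modes treated after Grimme).

On the height of the climb, the calculation arrives at a barrier that comes to 9.1 kcal/mol. The blind forecast of 13.0 kcal/mol for the barrier lies 3.9 kcal/mol over the calculated value. The step as a whole carries a reaction energy that comes to -12.3 kcal/mol from one end of the path to the other. The start is one located arrangement of the partners, in one conformer, which need not be the lowest.

Next come the bonds around the reacting carbons. The alkene bond of the sulfone shows C5-C9 at 1.32 Å at the path's reactant end, C5-C9 at 1.36 Å at the transition state and C5-C9 at 1.48 Å in the path's last minimum. The bond from C8 into the arene shows a C4-C8 distance of 1.41 Å at the path's start, C4-C8 at 1.44 Å in the transition structure and C4-C8 at 1.52 Å at the path's end.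

That leaves the bond being made. In the product the two carbons are joined, with a C8-C5 length of 1.55 Å at the path's product end. The transition state has C8-C5 at 2.18 Å at the saddle. The forecast of 2.30 Å for C8-C5 is 0.12 Å longer than the calculated value. The potential was trained to match ωB97M-V with def2-TZVPD.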